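Student: How close does a forecast made from the structures alone come for this step, item by item?

Tutor: Let us take it slowly, and start with what the forecaster had in front of it. It could see the two structures, the bonds that change, the level, the medium and what was being asked. It could not see a single number of the calculation: no energy, no distance, no bond order. Here is the reaction as drawn: `C/[C:2]([CH3:3])=[CH:9]/[C:7](C)=[N:8]/c1ccc(C#N)cc1>>C[C:2](=[CH2:3])/[CH:9]=[C:7](/C)[NH:8]c1ccc(C#N)cc1`.

As drawn, from left to right, this step is a [1,5] sigmatropic shift of hydrogen from a methyl group, cis to the imine carbon and facing the lone pair of nitrogen, to the nitrogen of a 1-azadiene, giving a dienamine.

Walk along the chain with me. C3 is a methyl carbon on C2, and it carries H3. C2 bears a methyl group of its own and is joined by a double bond to C9. C9 is joined to C7, which also bears a methyl group. C7 is joined by a double bond to N8, and N8 carries an aryl ring with a cyano group para to the nitrogen. Now compare the two sides of the arrow. H3 ends up on N8, so H3-N8 forms and H3-C3 breaks. The chain answers by shifting its double bonds: C3-C2 rises to a double bond, and C9-C7 rises to a double bond. C2-C9 drops to a single bond, and C7-N8 drops to a single bond.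

That much is plain reading. Now comes the reasoning. The forecaster pictured the same move along an all-carbon chain as its yardstick. It reasoned that an imine nitrogen with its lone pair and its strong bond to hydrogen should be a better acceptor than carbon. It argued, mistakenly, that the cyano group on the ring should make the nitrogen more willing to take the hydrogen as a proton-like species, when in fact that group withdraws electrons and makes the nitrogen less basic. It expected a barrier below the all-carbon case for those reasons. The forecaster judged the step roughly thermoneutral, with conjugation kept on both sides. It concluded that the transition state should be central. The forecaster expected the hydrogen to be about equally shared between C3 and N8. It expected the bond to nitrogen to be the shorter of the two, given a smaller nitrogen with a stronger bond to hydrogen.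

Now we can open the calculation, beginning with the energy. The level is ωB97M-V/def2-TZVP//B3LYP-D3(BJ)/def2-SVP in the gas phase, the energies are given in electronic energy and a barrier is counted from the reactant at its lowest located minimum, unless something else is named. The calculation gives a 29.4 kcal/mol barrier at ωB97M-V/def2-TZVP//B3LYP-D3(BJ)/def2-SVP in the gas phase, in electronic energy, above the reactant at its lowest located minimum. The blind forecast of 32.0 kcal/mol for the barrier in electronic energy above the reactant at its lowest located minimum at ωB97M-V/def2-TZVP//B3LYP-D3(BJ)/def2-SVP in the gas phase came out 2.6 kcal/mol too high. For the step as a whole, the computed value is a reaction energy of 5.3 kcal/mol at ωB97M-V/def2-TZVP//B3LYP-D3(BJ)/def2-SVP in the gas phase, in electronic energy, between the reactant and the product, each at its lowest located minimum. At this level and between those minima, the step is more uphill than the forecaster's guess of roughly thermoneutral. The path has a single stage.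

Next, look at the hydrogen itself, beginning with the bond it leaves. The optimised structures open with an H3-C3 distance of 1.10 Å at the reactant end of the path and arrive at an H3-C3 distance of 1.39 Å at the transition state. The forecast of 1.42 Å for H3-C3 came out 0.03 Å too long, which counts as a hit. Then turn to the bond it goes to. The computed path ends with an H3-N8 distance of 1.02 Å at the product end of the path, and its saddle point has an H3-N8 distance of 1.32 Å at the transition state. The forecast of 1.30 Å for H3-N8 came out 0.02 Å too short, which counts as a hit.

Lengths are one measure, and bond orders and charges are another. The bond orders are of Wiberg's kind, in the IAO basis and the charges are IAO charges, at B3LYP-D3(BJ)/def2-SVP. The chain carries a bond order of 1.32 for C3-C2 at the transition state and a bond order of 1.33 for C9-C7, with a bond order of 1.43 for C2-C9 and a bond order of 1.45 for C7-N8. The three atoms at the heart of the transfer have charges of their own. The calculation has H3 with a charge of 0.16 e at the reactant end of the path and H3 with a charge of 0.22 e at the transition state. Then come C3 with a charge of -0.39 e at the reactant end of the path and C3 with a charge of -0.46 e at the transition state. Beside them stand N8 with a charge of -0.28 e at the reactant end of the path and N8 with a charge of -0.26 e at the transition state.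

How far has each of the two bonds to the moving hydrogen come? The computed values are a bond order of 0.44 for H3-N8 and a bond order of 0.45 for H3-C3. H3-N8 stands at 50% of its change in bond order, and H3-C3 stands at 54% of its change in bond order. On average the two forming and breaking bonds stand at 52% of their change in bond order. The whole set of changing bonds comes with a synchronicity of 0.97 at the transition state. At the transition state, H3-C3 and H3-N8 are about equally far along. On the position of the transition state along the path: the blind forecast that the transition state would be central holds: the transition state is central.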